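The bonds that have to be made and broken carry their atom labels in the reaction as drawn: `COC[Se:2]C.C[C:6](=[O:5])[O:9][OH:3]>>COC[Se@@:2](C)=[O:3].C[C:6]([OH:5])=[O:9]`.

The step drawn here, read from left to right, is an oxidation of a selenide to the selenoxide by a peracid.

What stands on the left? One molecule is the selenide `COC[Se:2]C`, in which Se2 carries a methyl group and a methoxymethyl group. The other is peracetic acid `C[C:6](=[O:5])[O:9][OH:3]`. Its C6 carries a methyl group, a double bond to O5 and a single bond to O9; O9 is joined to O3, and O3 carries H3.

What stands on the right? The selenoxide `COC[Se@@](C)=O` and acetic acid `CC(=O)O`.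

Which bonds are new, and which are gone? O3 passes from O9 to Se2: Se2-O3 forms and O3-O9 breaks. H3 passes from O3 to O5: H3-O5 forms and O3-H3 breaks.

What becomes of the carboxyl carbon? C6-O5 drops to a single bond, and O9-C6 rises to a double bond. O5 is now the hydroxyl oxygen of the acid, and O9 its carbonyl oxygen.

What sits at Se2 on the product side? The methyl group, the methoxymethyl group and O3, with the selenoxide drawn in one defined configuration at Se2.

Reaction energies are differences between the separate, relaxed molecules of the two sides; both levels are run on one set of geometries, from B3LYP-D3(BJ)/def2-SVP; all energies are electronic energies in the gas phase. The reaction energy of this step is -22.8 kcal/mol at B3LYP-D3(BJ)/def2-SVP, -27.8 kcal/mol at ωB97M-V/def2-TZVP, a shift of -5.0 kcal/mol. Over 36 counted steps of this class, the same change of level shifts the reaction energy by -5.4 kcal/mol in the median, by -6.0 kcal/mol to -4.1 kcal/mol in eight of ten; among those counted, this step lies inside that span. For a further step in this class, the class's rule gives its reaction energy at ωB97M-V/def2-TZVP as the one at B3LYP-D3(BJ)/def2-SVP less 5.4 kcal/mol, with a margin of 1.3 kcal/mol, that span's farthest reach from its median; the margin tells how well the one level can stand in for the other in this class, not how accurate either is. This step by the rule: -22.8 kcal/mol less 5.4 kcal/mol comes to -28.2 kcal/mol; at ωB97M-V/def2-TZVP the calculation gives -27.8 kcal/mol; the difference, 0.4 kcal/mol, is inside the margin.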